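Here are my two molecules: in how many ways can they join into a ring, and how do I tell those ways apart?

Let us begin with the fork, where both ways start from the same two structures, `CC[C:3]#[N+:1][O-:6]` and `CO[C:4]#[C:9]C`. Read the labels slowly. In the molecule with the ethyl group, C3 carries that group and is triply bonded to N1, which has the positive charge, and O6 on N1 has the negative charge. In the other molecule, C4 and C9 share a triple bond, with the methoxy group on C4 and a methyl group on C9.

The two outer atoms of the chain, C3 and O6, each need a partner, and the triple bond offers two carbons. These two carbons carry different groups, so there are two ways to pair them up, and each pairing gives a different ring.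

Take the methoxy-bearing carbon at oxygen path first, drawn as `CC[C:3]#[N+:1][O-:6].CO[C:4]#[C:9]C>>CC[c:3]1[n:1][o:6][c:4](OC)[c:9]1C`. Here C3-C9 forms and O6-C4 forms, and the ring runs C3, N1, O6, C4, C9. The methoxy group ends up on the ring carbon joined to oxygen, in `CCc1noc(OC)c1C`.

Now the methoxy-bearing carbon at carbon path, drawn as `CC[C:3]#[N+:1][O-:6].CO[C:4]#[C:9]C>>CC[c:3]1[n:1][o:6][c:9](C)[c:4]1OC`. Here C3-C4 forms and O6-C9 forms, and the ring runs C3, N1, O6, C9, C4. The methyl group now holds the place beside oxygen, in `CCc1noc(C)c1OC`.

Each path makes one new carbon-carbon bond and one new carbon-oxygen bond. The paths differ only in which carbon of the triple bond goes to which end of the chain.

That leaves some open questions. What do the new bonds look like at each transition state? How high is each barrier? And what sets the two transition states apart?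

Follow the oxygen-side pairing to its transition state, where the reacting atoms form a ring of five atoms. The optimised structure has C3-C9 at 2.23 Å and O6-C4 at 2.52 Å at the transition state of the methoxy-bearing carbon at oxygen path. To say how far these bonds have come, we need a measure, and the bond orders are of Wiberg's kind, in the IAO basis, at B3LYP-D3(BJ)/def2-SVP. By that measure, on average the two forming bonds stand at 17% of their change in bond order at the transition state of the methoxy-bearing carbon at oxygen path.

Turn to the other pairing, whose reacting atoms also form a ring of five atoms. Its transition state has C3-C4 at 2.19 Å and O6-C9 at 2.44 Å at the transition state of the methoxy-bearing carbon at carbon path, and on average the two forming bonds stand at 19% of their change in bond order.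

Energies come next, and the level is ωB97M-V/def2-TZVP//B3LYP-D3(BJ)/def2-SVP in the gas phase, the energies are given in electronic energy and a barrier is counted from the separated molecules, unless something else is named. How high is each barrier? The calculation finds that the barrier in electronic energy above the separated molecules at ωB97M-V/def2-TZVP//B3LYP-D3(BJ)/def2-SVP in the gas phase on the methoxy-bearing carbon at oxygen path, 15.8 kcal/mol, and that on the methoxy-bearing carbon at carbon path, 15.1 kcal/mol, are about the same. Is that gap enough to choose between the paths? The barrier in electronic energy above the separated molecules at ωB97M-V/def2-TZVP//B3LYP-D3(BJ)/def2-SVP in the gas phase of the methoxy-bearing carbon at carbon path and that of the methoxy-bearing carbon at oxygen path lie 0.7 kcal/mol apart, which counts as about the same, and the methoxy-bearing carbon at carbon path and the methoxy-bearing carbon at oxygen path lie too close to name a winner.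

What about the transition states themselves, one question at a time? Where does each stand along its path? In the calculation, the transition state is early in both paths. How much of the bond change has been made by then? The mean share of their change in bond order that the two forming bonds have made at the transition state of the methoxy-bearing carbon at oxygen path, 17%, and that at the transition state of the methoxy-bearing carbon at carbon path, 19%, are about the same. And how evenly do the two new bonds share that change? The synchronicity at the transition state of the methoxy-bearing carbon at oxygen path, 0.76, is smaller than that at the transition state of the methoxy-bearing carbon at carbon path, 0.84.

Now look at the two rings at the far end of the paths, which contain the same atoms in different positions. For these two products, the reaction energy in electronic energy between the separate, relaxed molecules of the two sides at ωB97M-V/def2-TZVP//B3LYP-D3(BJ)/def2-SVP in the gas phase on the methoxy-bearing carbon at oxygen path, -92.9 kcal/mol, is lower than that on the methoxy-bearing carbon at carbon path, -87.8 kcal/mol.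

How far does the pair of barriers hang on the method? Set this pair beside the first one: the barrier in electronic energy above the separated molecules at B3LYP-D3(BJ)/def2-SVP in the gas phase on the methoxy-bearing carbon at oxygen path, 10.8 kcal/mol, and that on the methoxy-bearing carbon at carbon path, 10.5 kcal/mol, are about the same.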